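The forecaster's opening question would be which of the two molecules supplies electrons and which accepts them. The step in question is `C=CC[N+:1](=[CH2:4])[O-:8].CC(C)O[CH:5]=[CH2:9]>>C=CC[N:1]1[CH2:4][C@@H:5](OC(C)C)[CH2:9][O:8]1`. As drawn, from left to right, this step is a 1,3-dipolar cycloaddition of a nitrone to an alkene. Partner A is `C=CC[N+:1](=[CH2:4])[O-:8]`, which bears N1, C4 and O8, and partner B is `[CH2:9]=[CH:5]OC(C)C`, which bears C5 and C9. The drawing shows the isopropoxy group on C5, while C9 is the bare methylene end of the double bond. Two bonds form, C4-C5 and O8-C9, and they close a five-membered ring holding N1, C4, C5, C9 and O8. C4-N1 and C5-C9 each drop to a single bond.

The forecaster judged the nitrone to be the electron-poor molecule and the enol ether the electron-rich one. It reasoned that the main orbital interaction should run from the filled orbital of the alkene to the empty orbital of the nitrone. The filled orbital was expected to be largest on C9 and the empty one on C4. The forecaster judged the pairing drawn here to be mismatched, and it expected that mismatch to cost energy. It reasoned that the barrier should therefore sit above that of the alternative pairing. The forecaster expected neither orbital pairing to be strongly favoured, so it expected the two forming bonds to lie close in length. It expected O8-C9 to be slightly shorter, since that contact should use the high-coefficient carbon of the alkene and the nucleophilic oxygen of the nitrone. The forecaster thought that alkoxy donation onto C5 should weaken the C4-C5 contact. It pictured a transition state neither early nor late.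

Now to the calculation. The path has a single stage. The optimised saddle point has C4-C5 at 2.11 Å at the transition state; the forecast of 2.22 Å for C4-C5 came out 0.11 Å too long, which counts as a hit. The second new contact stands at O8-C9 at 2.07 Å, and the forecast of 2.12 Å for O8-C9 came out 0.05 Å too long, which counts as a hit. In the finished ring the calculation has C4-C5 at 1.54 Å at the product end of the path and O8-C9 at 1.41 Å.

How far have the bonds travelled at the saddle point? The charges are IAO charges and the bond orders are of Wiberg's kind, in the IAO basis, at B3LYP-D3(BJ)/def2-SVP. The bond order of C4-C5 at the transition state, 0.44, and that of O8-C9, 0.39, are about the same. Within the partners, the same structure shows a bond order of 1.32 for C4-N1 at the transition state, a bond order of 1.43 for C5-C9 and a bond order of 1.20 for N1-O8. Measured along the way, C4-C5 has covered 45% of the way to its product bond order, and O8-C9 has covered 40% of the way to its product bond order. The two forming bonds have made 43% of their change in bond order on average. The blind forecast that the transition state would be central holds: this is a central transition state. For the atoms that bond, the computed charges include -0.42 e on C9 at the reactant end of the path and -0.26 e on C9 at the transition state. Beside them stand -0.51 e on O8 at the reactant end of the path and -0.43 e on O8 at the transition state.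

What remains is the energy of the step. Here the level is ωB97M-V/def2-TZVP//B3LYP-D3(BJ)/def2-SVP in the gas phase, energies are told in electronic energy with zero-point energy and a barrier is measured from the complex of the two partners, save where something else is named. This step's numbers are for its exo transition state, which lies above the endo one. The frontier orbitals offer the calculation's starting point, with the HOMO of partner B at -6.2 eV at B3LYP-D3(BJ)/def2-SVP and the LUMO of partner A at -0.7 eV at B3LYP-D3(BJ)/def2-SVP. The gap from the HOMO of partner A to the LUMO of partner B at B3LYP-D3(BJ)/def2-SVP, 7.0 eV, is larger than the gap from the HOMO of partner B to the LUMO of partner A at B3LYP-D3(BJ)/def2-SVP, 5.5 eV. Reaching the saddle-point geometry costs each partner energy, and the electronic distortion energy of partner A at B3LYP-D3(BJ)/def2-SVP in the gas phase, 19.4 kcal/mol, is larger than that of partner B, 11.4 kcal/mol. The 19.4 kcal/mol of electronic energy to distort partner A, the 11.4 kcal/mol of electronic energy to distort partner B and the electronic interaction energy of -17.9 kcal/mol between them add up to the barrier of 12.9 kcal/mol in electronic energy above the separated molecules at B3LYP-D3(BJ)/def2-SVP in the gas phase. Across the whole path, the calculation arrives at a reaction energy that comes to -22.1 kcal/mol in electronic energy with zero-point energy between the minima at the two ends of the path at ωB97M-V/def2-TZVP//B3LYP-D3(BJ)/def2-SVP in the gas phase. The climb from the complex comes out as a 23.8 kcal/mol barrier in electronic energy with zero-point energy above the complex of the two partners at ωB97M-V/def2-TZVP//B3LYP-D3(BJ)/def2-SVP in the gas phase. The blind forecast of 15.5 kcal/mol for the barrier in electronic energy with zero-point energy above the complex of the two partners at ωB97M-V/def2-TZVP//B3LYP-D3(BJ)/def2-SVP in the gas phase came out 8.3 kcal/mol too low.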